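The structures of `CNC(=O)[C:5](COC/[CH:7]=[CH:4]/[CH:9]=[CH2:2])=[CH2:1]>>CNC(=O)[C@:5]12COC[C@@H:7]1[CH:4]=[CH:9][CH2:2][CH2:1]2` put an amide group and one arm of an ether tether on C5, while C1, the partner of C5 in their double bond, is a bare methylene end. The other arm of the tether sits on C7, one terminus of a conjugated diene that runs through C4 and C9 to the methylene end C2. As drawn, from left to right, this step is an intramolecular Diels-Alder reaction. Two bonds form, C2-C1 and C7-C5; C9-C4 rises to a double bond, while C2-C9, C4-C7 and C1-C5 each drop to a single bond. A six-membered carbocycle results, fused to a five-membered ring that holds the ether oxygen. The saddle point studied has a trans ring fusion and an s-cis carbonyl group on C5.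

From the structures one would expect the amide group on C5 to make C1 the electrophilic end of the double bond. C2 should be the less encumbered end of the diene. C5 should become a quaternary carbon, so the forecaster expected C7-C5 to change after C2-C1. The tether and the conjugation should keep both bonds developing on one slope, with no intermediate. The forecaster expected a transition state at a central point of the path. The trans ring fusion and the quaternary carbon should add to the barrier.

For the climb itself, the level is B3LYP-D3(BJ)/def2-SVP in the gas phase, the energies are given in electronic energy and a barrier is counted from the minimum at the reactant end of the path, unless something else is named. By bond order is meant the Wiberg bond order in the IAO basis.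

Where does the transition state lie? 47% of the stretch of the path in which the bonds change lies before the transition state. Look at C2-C1 and C7-C5 at that point: 47% into the stretch of the path in which the bonds change, the electronic energy at B3LYP-D3(BJ)/def2-SVP in the gas phase stands at 17.7 kcal/mol above the minimum at the reactant end of the path; C2-C1 is 2.22 Å long (bond order 0.39), C7-C5 is 2.28 Å long (0.27). The blind forecast that the transition state would be central does not hold: the two forming bonds have made 34% of their change in bond order at the transition state, on average: by that measure (under 40% early, over 60% late) it is early; where it lies on the way, in per cent of the stretch, is another measure.

The calculation puts the climb at a 21.7 kcal/mol barrier at ωB97M-V/def2-TZVP//B3LYP-D3(BJ)/def2-SVP in the gas phase, in electronic energy, above the minimum at the reactant end of the path. On the path itself the climb comes out as a 17.7 kcal/mol barrier at B3LYP-D3(BJ)/def2-SVP in the gas phase, in electronic energy, above the minimum at the reactant end of the path. The blind forecast of 23.0 kcal/mol for the barrier in electronic energy above the minimum at the reactant end of the path at B3LYP-D3(BJ)/def2-SVP in the gas phase proved 5.3 kcal/mol too high.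

Do C2-C1 and C7-C5 change together or one after the other? C2-C1 has made half of its change by 53% of the stretch of the path in which the bonds change, and C7-C5 has made half of its change by 61% of that stretch. The blind forecast that C2-C1 would change before C7-C5 along the path has the numbers leaning in its favour: they put C2-C1 ahead, though not by enough on every measure for a firm call.

How many stages does the path have? The forecast that the path would run in one stage holds: the path runs in one stage.

Then the bonds to look at are C2-C1 and C7-C5: 97% into the stretch of the path in which the bonds change, the electronic energy at B3LYP-D3(BJ)/def2-SVP in the gas phase stands at 19.0 kcal/mol below the minimum at the reactant end of the path; C2-C1 is 1.61 Å long (bond order 0.97), C7-C5 is 1.72 Å long (0.85). The path goes on beyond the point at 97% of that stretch: the energy there is still 10.2 kcal/mol above the minimum at the product end of the path. The step as a whole carries a -29.2 kcal/mol reaction energy at B3LYP-D3(BJ)/def2-SVP in the gas phase, in electronic energy, between the minima at the two ends of the path.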